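`CC(=O)[C@@H:5]1[CH2:9][C:6](c2ccccc2)=[N:8]1>>CC(=O)/[CH:5]=[N:8]\[C:6](c1ccccc1)=[CH2:9]` and `O=[N+]([O-])[C@H:5]1[CH2:9][C:6](c2ccccc2)=[N:8]1>>O=[N+]([O-])/[CH:5]=[N:8]\[C:6](c1ccccc1)=[CH2:9]`.

The two reactions shown share their class: either one, taken from left to right as drawn, is a four-electron ring opening of a 1-azetine.

Both reactions work on one skeleton: the atoms C5, C9, C6 and N8, with a phenyl group on C6 throughout. On the left-hand side of the acetyl member and of the nitro member, these four atoms form a four-membered ring. C5 carries one hydrogen, C9 is a methylene, and N8 closes the ring back to C5. On the right-hand side of each member, the ring is gone and an open chain stands in its place, running C5, N8, C6, C9, with the methylene at the free end. Read the two sides against each other. C9-C5 breaks. N8-C5 rises to a double bond. C9-C6 rises to a double bond. C6-N8 drops to a single bond. The same changes apply to both members.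

The one group changed is the group on C5: an acetyl group, attached through its carbonyl carbon, in the acetyl member, and a nitro group, attached through its nitrogen, in the nitro member. On the left-hand side it sits on a ring atom. On the right-hand side it sits on the chain end. On both sides, that atom is C5, so the group stands directly on an atom whose bonds change.

A difference of 1.0 kcal/mol or less is too close to call; above that, the lower reaction energy is the more negative or less positive one; a reaction energy is, for both members, the difference between the reactant and the product, each at its lowest located minimum, left-hand side subtracted from right-hand side; reactants and products keep their gas-phase structures, and the solvent model is applied to these in a single-point calculation; the reaction energies compared are electronic ones, from the single level B3LYP-D3(BJ)/def2-SVP.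

In the gas phase the reaction energy of the acetyl member is 1.5 kcal/mol and that of the nitro member 3.4 kcal/mol: a difference of 1.9 kcal/mol, and the acetyl member lies lower.

The acetyl member has a reaction energy of 2.6 kcal/mol in a conductor-like polarizable continuum model of acetonitrile, the nitro member one of 5.6 kcal/mol; the acetyl member's reaction energy is the lower of the two, by 3.0 kcal/mol.

Run the nitro member's reaction forwards and the acetyl member's backwards, on paper: the energy of that exchange is the nitro member's reaction energy less the acetyl member's.

Between the gas phase and the conductor-like model of acetonitrile the shifts in reaction energy are +1.1 kcal/mol for the acetyl member, +2.2 kcal/mol for the nitro member; with its sign, the difference is +1.9 kcal/mol before and +3.0 kcal/mol after the change, 1.1 kcal/mol apart.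

The count for this class covers 313 pairs built from 264 reactions: this change of medium shifts a reaction energy by 0.9 kcal/mol and the difference within a pair by 0.4 kcal/mol, median sizes; in eight pairs out of ten the difference changes by at most 0.8 kcal/mol; a lower member can be named in the gas phase in 232 pairs: in the conductor-like model of acetonitrile the same member is lower in 218, the other in none, and the call is too close in 14; that count includes this pair.

Looking ahead to the next pair of this class, the difference in the conductor-like model of acetonitrile can be put equal to the one in the gas phase, a rule that is off by 0.8 kcal/mol or less eight times out of ten; the lower member stays the lower in 218 of 232 pairs that can be ranked; for a single reaction energy the median shift is 0.9 kcal/mol, two times the difference's 0.4 kcal/mol or more; the 0.8 kcal/mol reflects how the differences scatter, not how accurate the continuum model is.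

In this pair the difference changes by 1.1 kcal/mol, outside the rule's 0.8 kcal/mol; the acetyl member stays the lower member, in the gas phase and in the conductor-like model of acetonitrile.

How often such an estimate holds was counted on some computed cases of the class; for further cases it may hold less often.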